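`F[C:4]F.COC(=O)[C:5]1=[CH:8]CCC1=O>>COC(=O)[C@@:5]12C(=O)CC[C@@H:8]1[C:4]2(F)F`

`F[C:4]F.CO[C:5]1=[CH:8]CCC1=O>>CO[C@@:5]12C(=O)CC[C@@H:8]1[C:4]2(F)F`

The pair shown is made of two reactions of a single class: from left to right as drawn, an addition of a singlet carbene to an alkene (cyclopropanation) each time.

In both reactions the left-hand side holds the same carbene, difluorocarbene, with C4 as its carbon and two fluorine atoms on it, beside a five-membered ring ketone in which C5 and C8 are joined by a double bond. C5 is bonded to the ketone carbon, and C8 carries one hydrogen. The right-hand side of each reaction is a single molecule. It has two bonds that the left-hand side lacks, C4-C5 and C4-C8, and C5-C8 drops to a single bond. C4, C5 and C8 thereby make up a three-membered ring, fused to the five-membered ring along C5-C8. No bond between labelled atoms is gone. The members differ in one group, the group on C5. In the methoxycarbonyl member it is an ester group, bonded to C5 through its carbonyl carbon; in the methoxy member it is a methoxy group, bonded to C5 through its oxygen. On the left-hand side this group stands on a doubly bonded ring atom. On the right-hand side it stands on the same atom, now a ring-fusion carbon bonded to C4, C8 and the ketone carbon, and thus directly on an atom whose bonds change.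

Right-hand side less left-hand side, taken between the separate, relaxed molecules of the two sides: that is either member's reaction energy; two reaction energies within 1.0 kcal/mol of each other are too close to call; otherwise the more negative one is named as the lower; the same structures, optimised at B3LYP-D3(BJ)/def2-SVP, are used for both kinds of energy, and the harmonic frequencies come from that level; the reaction energies compared come from the single level B3LYP-D3(BJ)/def2-SVP, for the gas phase; in the free energies the temperature is 298.15 K and each molecule is an ideal gas at 1 atm; two molecules end as one in both reactions: translation and rotation are given up for vibration, a loss of entropy that the free energy counts and the electronic energy does not. In electronic energy the reaction energy of the methoxycarbonyl member is -49.8 kcal/mol and that of the methoxy member -45.7 kcal/mol; the difference comes to 4.1 kcal/mol, and the lower value belongs to the methoxycarbonyl member. For the reaction energy in free energy the calculation returns -33.3 kcal/mol for the methoxycarbonyl member and -29.3 kcal/mol for the methoxy member; the difference comes to 4.0 kcal/mol, and the lower value belongs to the methoxycarbonyl member. The difference, the methoxy member's reaction energy less the methoxycarbonyl member's, is itself a reaction energy: that of a formal exchange, the methoxy member's reaction run forwards and the methoxycarbonyl member's run backwards. The step from electronic energy to free energy changes the reaction energy of the methoxycarbonyl member by +16.5 kcal/mol and that of the methoxy member by +16.4 kcal/mol; that takes the difference from +4.1 kcal/mol to +4.0 kcal/mol: a change of 0.1 kcal/mol. For 106 pairs from 78 reactions of the class, a pair's difference changes by a median of 0.3 kcal/mol, against 16.6 kcal/mol for a reaction energy alone, both as sizes; in eight pairs out of ten the change is 0.6 kcal/mol or less; 65 pairs can be ranked in electronic energy, and in free energy the ranking is unchanged in 59, reversed in none and lost, as too close, in 6; this pair was itself counted. If a further pair from the class is to be judged, estimate the difference in free energy by the one in electronic energy; eight times out of ten the two lie within 0.6 kcal/mol; in 59 of the 65 ranked pairs the lower member stays the same; one reaction energy alone shifts by 16.6 kcal/mol in the median, at least double the 0.3 kcal/mol of a difference; the counts compare one setting with the other and give no verdict on the harmonic treatment. In this pair the difference changes by 0.1 kcal/mol, within the rule's 0.6 kcal/mol; in electronic energy as in free energy, the lower reaction energy belongs to the methoxycarbonyl member.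

How often such an estimate holds was counted on some computed cases of the class; for further cases it may hold less often.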